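Does the oxygen let go of its carbon sooner than the sulfur takes hold of the far end of the allyl unit? Here is the step as drawn: `COC[S@@:4](=O)[O:3][CH2:8][C:6](C)=[CH2:1]>>COC[S:4](=O)([CH2:1][C:6](C)=[CH2:8])=[O:3]`. As drawn, from left to right, this step is a [2,3] rearrangement of an allyl sulfinate to an allyl sulfone.

What has to be known about the atoms? In the reactant, S4 carries a doubly bonded oxygen, a methoxymethyl group and O3, and O3 is joined to the methylene carbon C8. C8 is bonded to C6, which bears a methyl group and a double bond to the terminal methylene carbon C1. On the way to the product, C1-S4 forms and C8-O3 breaks. The drawing also shows that C6-C8 rises to a double bond, C1-C6 drops to a single bond and O3-S4 rises to a double bond. The drawing leaves the spacing of these changes open.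

Is there an intermediate between the two ends? The path has a single stage. At the transition state, the reacting atoms S4, O3, C8, C6 and C1 form a ring of five atoms. How long are the two decisive bonds there? The optimised saddle point has 2.56 Å for C1-S4 and 2.11 Å for C8-O3 at the transition state. Lengths need reference points: the path starts with C8-O3 measuring 1.44 Å at the reactant end of the path and ends with C1-S4 measuring 1.83 Å at the product end of the path.

Before any talk of how far a bond has come, the terms need fixing: by bond order is meant the Wiberg bond order in the IAO basis, by charge the IAO charge, at B3LYP-D3(BJ)/def2-SVP. How far has each bond come, then? C8-O3 has made 65% of its change in bond order at the transition state, while C1-S4 has made 28% of its change in bond order. Is that a snapshot alone, or the sequence along the path? Along the path C8-O3 changes before C1-S4. And the motion at the saddle point? It has a single imaginary frequency of 311i cm-1, and of the stretching of the two forming and breaking bonds in the imaginary mode, C8-O3 makes up 82%.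

Where does the charge go as the oxygen departs from carbon? The calculation sets a charge of -0.58 e on O3 at the reactant end of the path beside a charge of -0.77 e on O3 at the transition state. At the sulfur, the same two points show a charge of 1.19 e on S4 at the reactant end of the path and a charge of 1.37 e on S4 at the transition state.

Where between reactant and product does the saddle point lie? On average the two forming and breaking bonds stand at 46% of their change in bond order, and the saddle point is central.

That leaves the energies. For these, the setting, unless another is named: electronic energy, ωB97M-V/def2-TZVP//B3LYP-D3(BJ)/def2-SVP, the gas phase, with a barrier measured from the reactant at its lowest located minimum. How high is the saddle point? The climb comes out as a 36.7 kcal/mol barrier at ωB97M-V/def2-TZVP//B3LYP-D3(BJ)/def2-SVP in the gas phase, in electronic energy, above the reactant at its lowest located minimum. Where does the step end? It closes with a -11.8 kcal/mol reaction energy at ωB97M-V/def2-TZVP//B3LYP-D3(BJ)/def2-SVP in the gas phase, in electronic energy, between the reactant and the product, each at its lowest located minimum.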